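In `[BH3-:7][NH3+:1].C/[N:4]=[CH:5]/c1ccc(Cl)cc1>>[BH2:7][NH2:1].C[NH:4][CH2:5]c1ccc(Cl)cc1`, the bonds to be made are H1-N4 and H7-C5, and the bonds to be broken are H1-N1 and B7-H7. As drawn, from left to right, this step is a transfer of two hydrogens from an amine borane to an imine. On the left stands the amine borane `[BH3-:7][NH3+:1]`, in which B7 and N1 are joined and each carries three hydrogens; boron bears the formal negative charge and nitrogen the formal positive one. Beside it stands the imine `C/[N:4]=[CH:5]/c1ccc(Cl)cc1`. Its N4 carries a methyl group and is double-bonded to C5, and C5 carries one hydrogen and a benzene ring with chlorine para to the point of attachment. H1 passes from N1 to N4, and H7 passes from B7 to C5. The two hydrogens start on neighbouring atoms, N1 and B7, and end on neighbouring atoms, N4 and C5. C5-N4 drops to a single bond. On the right, `[BH2:7][NH2:1]` has B7 joined to N1, each with two hydrogens, and its drawing has no formal charges. The second product, the amine `C[NH:4][CH2:5]c1ccc(Cl)cc1`, has N4 bonded to the methyl carbon, C5 and the former H1. C5 now bears two hydrogens, the former H7 among them, beside the chlorine-bearing ring. All energies are electronic energies in the gas phase; only the level of the energy changes: the geometries are those of B3LYP-D3(BJ)/def2-SVP; by reaction energy is meant the difference between the separate, relaxed molecules of the two sides. At M06-2X/def2-TZVP this step's reaction energy is -26.1 kcal/mol; at ωB97M-V/def2-TZVP it is -25.3 kcal/mol; that is a shift of +0.8 kcal/mol. For this class (127 counted steps), the shift has its median at +1.2 kcal/mol; +0.8 kcal/mol to +1.6 kcal/mol holds eight of ten; among those counted, this step lies at the lower end of that span. For a further step of this class, the reaction energy at ωB97M-V/def2-TZVP is estimated as the one at M06-2X/def2-TZVP plus 1.2 kcal/mol, with a margin of 0.4 kcal/mol, that span's farthest reach from its median; that margin is on the change of level alone. For this step the rule yields -26.1 kcal/mol plus 1.2 kcal/mol, that is -24.9 kcal/mol; at ωB97M-V/def2-TZVP the calculation gives -25.3 kcal/mol; the difference, 0.4 kcal/mol, is inside the margin.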